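`c1ccc(C[C@@H:6]2[CH:1]=[CH:4][CH2:3]2)cc1`

I start with the bonds. C6-C3 breaks. C6-C1 rises to a double bond. C4-C3 rises to a double bond. C1-C4 drops to a single bond. No new bond forms between atoms that were unbonded in the reactant.

Here is the starting ring: `c1ccc(C[C@@H:6]2[CH:1]=[CH:4][CH2:3]2)cc1`. The drawn ring has four atoms, and one of them carries a benzyl group. That group stands on C6.

I walk the chain of four carbons: C6, C1, C4, C3. In the reactant, its one double bond sits in the middle. In the product, its two double bonds sit at the ends, with a single link between them. C3 becomes a terminal methylene. C6 keeps the benzyl group and one hydrogen.

Now the fork. One path is the Z-alkene path: `c1ccc(C[C@@H:6]2[CH:1]=[CH:4][CH2:3]2)cc1>>c1ccc(C/[CH:6]=[CH:1]\[CH:4]=[CH2:3])cc1`. The other is the E-alkene path: `c1ccc(C[C@H:6]2[CH:1]=[CH:4][CH2:3]2)cc1>>c1ccc(C/[CH:6]=[CH:1]/[CH:4]=[CH2:3])cc1`. Its reactant is drawn with the opposite sense at C6, so the two drawn reactants are mirror images, but either enantiomer can take either path. The list of changing bonds is the same on both paths, so I tell them apart by name. The difference lies at the new double bond between C6 and C1. The benzyl group and C4 stand on the same side of it in the Z-alkene and on opposite sides in the E-alkene.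

Three things are open. Where along its path does each saddle point sit? How stretched is C6-C3 at each one? How high is each barrier?

I take the saddle points now, with one note on the measure of progress: the bond orders are of Wiberg's kind, in the IAO basis, at B3LYP-D3(BJ)/def2-SVP. As for their place along the paths, the transition state is central in both paths.

Next I look at the ring bond that breaks. The optimised saddle point on the first path has a C6-C3 distance of 2.19 Å at the Z-alkene transition state. On the second path I find a C6-C3 distance of 2.15 Å at the E-alkene transition state.

I move on to the heights, and I fix the convention here. Unless something else is named, an energy here is an electronic energy at ωB97M-V/def2-TZVP on geometries from B3LYP-D3(BJ)/def2-SVP in the gas phase, and a barrier is counted from the reactant at its lowest located minimum.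

I set the two saddle points side by side: going from the Z-alkene path to the E-alkene path lowers the barrier in electronic energy above the reactant at its lowest located minimum at ωB97M-V/def2-TZVP//B3LYP-D3(BJ)/def2-SVP in the gas phase by 5.5 kcal/mol, from 41.2 kcal/mol to 35.7 kcal/mol. The verdict on the fork is plain: the E-alkene path is favoured over the Z-alkene path, of the paths computed.

What separates the two saddle points? I return to the breaking ring bond. C6-C3 at the Z-alkene transition state, 2.19 Å, is longer than that bond at the E-alkene transition state, 2.15 Å.

Then I go to the far ends of the paths, the two open-chain products. The reaction energy in electronic energy between the separate, relaxed molecules of the two sides at ωB97M-V/def2-TZVP//B3LYP-D3(BJ)/def2-SVP in the gas phase on the Z-alkene path, -8.3 kcal/mol, is higher than that on the E-alkene path, -9.8 kcal/mol.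

One last look, at the level of the geometries themselves. The barrier in electronic energy above the reactant at its lowest located minimum at B3LYP-D3(BJ)/def2-SVP in the gas phase on the E-alkene path, 33.4 kcal/mol, is lower than that on the Z-alkene path, 38.5 kcal/mol.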